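On seeing `O=[C:4]1[O:11][C@@H:8]2[CH:6]=[CH:1][C@@:3]1(F)[CH:7]=[CH:9]2>>O=[C:4]=[O:11].F[c:3]1[cH:1][cH:6][cH:8][cH:9][cH:7]1`, the forecaster thought of a ring of six carbons that would turn aromatic as the bridge left as carbon dioxide.

As drawn, from left to right, this step is a retro-Diels-Alder loss of carbon dioxide from the bicyclic adduct of a 2-pyrone and an alkyne.

Which atoms are involved? The drawn reactant is a bicyclic molecule with C3 and C8 at the bridgeheads. One bridge is C4 and O11; C4 bears the carbonyl oxygen, and C3 bears the fluorine. The other two bridges are C1 with C6 and C7 with C9, each drawn as a double bond. Two bonds break, C3-C4 and C8-O11.

Where should the transition state lie? The forecaster reasoned that the new aromatic ring and linear carbon dioxide would drive the step. A strongly exothermic step should have its transition state toward the reactant side. The forecaster concluded that this transition state would be early.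

How long should the breaking bonds be at that point? Both were expected to be stretched and still short of separation. The forecaster pictured the two bonds at different lengths. C3-C4 was expected to be the longer, with C8-O11 the shorter of the pair.

How high should the barrier be? The forecaster argued that losing two bonds should cost energy. Aromatization beginning at the transition state should repay part of that cost. The fluorine on C3 was thought to take a little off as well.

Now the calculation. The optimised saddle point has a single imaginary frequency of 628i cm-1, and the path runs in one stage.

How far has C3-C4 stretched? The computed path has C3-C4 measuring 1.56 Å at the reactant end of the path and C3-C4 measuring 1.78 Å at the transition state. The forecast of 2.30 Å for C3-C4 was 0.52 Å too long.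

The carbon-oxygen bond comes next. Here the optimised structures give C8-O11 measuring 1.47 Å at the reactant end of the path and C8-O11 measuring 1.89 Å at the transition state. The forecast of 2.10 Å for C8-O11 was 0.21 Å too long. The guess that C3-C4 would be the longer of the pair did not hold: at the transition state it is shorter than C8-O11.

What has happened to the bonding at the saddle point? For the terms used here, charges are IAO charges and bond orders are Wiberg bond orders in the IAO basis, at B3LYP-D3(BJ)/def2-SVP. The two breaking bonds show a bond order of 0.60 for C3-C4 at the transition state and a bond order of 0.48 for C8-O11. Around the ring stand a bond order of 1.08 for C3-C1, a bond order of 1.16 for C6-C8 and a bond order of 1.72 for C1-C6. The leaving bridge has a bond order of 1.39 for O11-C4.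

What of the charges on the bridge atoms? The bridge oxygen carries a charge of -0.33 e on O11 at the reactant end of the path and a charge of -0.39 e on O11 at the transition state. The bridge carbon carries a charge of 0.50 e on C4 at the reactant end of the path and a charge of 0.51 e on C4 at the transition state.

Where, then, does the transition state lie on the path? C3-C4 has covered 30% of the way to its product bond order, and C8-O11 has covered 46% of the way to its product bond order. On average the two breaking bonds stand at 38% of their change in bond order. The blind forecast that the transition state would be early holds: this is an early transition state.

Energy is the last question. Unless something else is named, an energy here is an electronic energy at ωB97M-V/def2-TZVP on geometries from B3LYP-D3(BJ)/def2-SVP in the gas phase, and a barrier is counted from the minimum at the reactant end of the path. For the whole step the calculation has a -51.5 kcal/mol reaction energy in electronic energy between the minima at the two ends of the path at ωB97M-V/def2-TZVP//B3LYP-D3(BJ)/def2-SVP in the gas phase.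

How high is the climb to the saddle point? With the saddle point and the minima on both sides kept as optimised at B3LYP-D3(BJ)/def2-SVP, the barrier in electronic energy above the minimum at the reactant end of the path in the gas phase comes to 13.1 kcal/mol at B3LYP-D3(BJ)/def2-SVP, 12.6 kcal/mol at B3LYP-D3(BJ)/6-31G(d), 18.3 kcal/mol at M06-2X/def2-TZVP, 15.4 kcal/mol at PBE0-D3(BJ)/def2-TZVP and 18.0 kcal/mol at ωB97M-V/def2-TZVP. The blind forecast of 28.0 kcal/mol for the barrier in electronic energy above the minimum at the reactant end of the path at ωB97M-V/def2-TZVP//B3LYP-D3(BJ)/def2-SVP in the gas phase was 10.0 kcal/mol too high.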